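In `Clc1ccc([C:9]#[N+:4][S-:8])cc1.C[C:3]#[C:7]C(F)(F)F>>C[c:3]1[c:9](-c2ccc(Cl)cc2)[n:4][s:8][c:7]1C(F)(F)F`, two bonds have to be made, C9-C3 and S8-C7, and the drawing breaks no link between two atoms outright. As drawn, from left to right, this step is a 1,3-dipolar cycloaddition of a nitrile sulfide to an alkyne.

The left side holds two separate molecules. The first is a nitrile sulfide, a chain in which C9 is triple-bonded to N4 and N4 is singly bonded to S8. N4 carries a formal positive charge and S8 a formal negative charge. C9 bears a phenyl ring with a chlorine atom para to the point of attachment. The second molecule is an alkyne with the triple bond C3-C7, where C3 bears a methyl group and C7 a trifluoromethyl group. The right side holds one neutral molecule, an isothiazole, whose five-membered ring runs through C3, C9, N4, S8 and C7. The nitrile sulfide contributes three of these ring atoms and the alkyne contributes two. In this ring, C9-C3 is a new bond joining the nitrile carbon to the methyl-bearing alkyne carbon, and S8-C7 is a new bond joining sulfur to the carbon with the trifluoromethyl group. C9-N4 and C3-C7 are triple bonds on the left side and ring bonds of the isothiazole on the right side. The formal charges on N4 and S8 are gone as well. The ring carries no hydrogen atom.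

Each reaction energy is taken between the separate, relaxed molecules of the two sides; the geometries come from B3LYP-D3(BJ)/def2-SVP and stay the same at both levels; the comparison is of electronic energies in the gas phase. This step's reaction energy is -78.9 kcal/mol at M06-2X/def2-TZVP and -85.9 kcal/mol at ωB97M-V/def2-TZVP, a shift of -7.0 kcal/mol. In this class, with 396 steps counted, the median shift is -6.8 kcal/mol, with eight of ten between -7.8 kcal/mol and -5.9 kcal/mol; this step, one of those counted, lies inside that span. As to a further step of the class, the estimate of the reaction energy at ωB97M-V/def2-TZVP is the value at M06-2X/def2-TZVP less 6.8 kcal/mol; 1.0 kcal/mol is the margin, that span's farthest reach from its median; what the margin covers is the shift's spread among the counted steps, not the error of either level. Worked on this step, -78.9 kcal/mol less 6.8 kcal/mol makes -85.7 kcal/mol, where ωB97M-V/def2-TZVP gives -85.9 kcal/mol, 0.2 kcal/mol away, inside the margin.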